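What strikes you first about these two molecules? The forecaster thought the nitro group would be a reluctant three-atom component for a cycloaddition. Let us name the players: partner A is `COC(=O)[N+:4](=[O:2])[O-:7]`, which bears O2, N4 and O7, and partner B is `[CH2:1]=[CH:3]C(=O)OC`, which bears C1 and C3. Now read the drawing with me. O2 bonds to C1 and O7 bonds to C3, and these are the two new bonds that form. C1-C3 drops to a single bond. O2-N4 drops to a single bond too. The product carries a ring of five atoms: N4, O2, C1, C3 and O7.

How hard should this be? The forecaster reasoned that the nitro group would be strongly stabilised and that its two oxygens would be poor nucleophiles. It argued that the carbonyl on N4 would make the nitro group more electrophilic, so that the alkene would have to act as the nucleophile. The ester on C3 should leave that alkene electron-poor as well. The forecaster concluded that neither partner would suit the other. From this the forecaster inferred a figure for the barrier above the complex.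

Which end of the alkene should bond more readily? The forecaster mistook the terminal C1 for the more electron-rich end, though the ester on C3 in fact makes C1 the more electron-poor end. It expected O2-C1 to be the shorter forming bond at the transition state and O7-C3 the longer one at the carbon bearing the ester. And where should the saddle point lie? The forecaster pictured the transition state around the middle of the path.

Now let us turn to the calculation. The path has a single stage, and its saddle point has a single imaginary frequency of 501i cm-1. How long are the forming bonds there? The optimised structure has O2-C1 measuring 1.77 Å at the transition state, and the forecast of 2.02 Å for O2-C1 came out 0.25 Å too long. At the other end of the ring you find O7-C3 measuring 2.07 Å; the forecast of 2.30 Å for O7-C3 came out 0.23 Å too long. And in the finished ring? The path ends with O2-C1 measuring 1.44 Å at the product end of the path and O7-C3 measuring 1.44 Å.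

Distances are only one way to look at this, so take the bond orders next. The charges are IAO charges and the bond orders are of Wiberg's kind, in the IAO basis, at B3LYP-D3(BJ)/def2-SVP. In those terms the saddle point has O2-C1 with a bond order of 0.58 at the transition state and O7-C3 with a bond order of 0.39. What about the bonds that give up order? There you read C1-C3 with a bond order of 1.31, O2-N4 with a bond order of 1.18 and N4-O7 with a bond order of 1.31. How far have the new bonds come? O2-C1 has covered 61% of the way to its product bond order, and O7-C3 has covered 41% of the way to its product bond order. The two forming bonds have made 51% of their change in bond order on average; the blind forecast that the transition state would be central holds: the saddle point is central.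

Next, the frontier orbitals. Partner B has the HOMO of partner B at -7.6 eV at B3LYP-D3(BJ)/def2-SVP, and partner A has the LUMO of partner A at -2.8 eV at B3LYP-D3(BJ)/def2-SVP. The gap from the HOMO of partner B to the LUMO of partner A at B3LYP-D3(BJ)/def2-SVP, 4.8 eV, is smaller than the gap from the HOMO of partner A to the LUMO of partner B at B3LYP-D3(BJ)/def2-SVP, 6.8 eV. And the charge at the saddle point? Partner B has given up 0.17 e of charge at the transition state, and partner A has taken up 0.17 e of charge at the transition state.

Before we talk about energies, you need the convention: barriers are counted from the complex of the two partners; unless something else is named they are given in electronic energy, in the gas phase, at ωB97M-V/def2-TZVP//B3LYP-D3(BJ)/def2-SVP. What does it cost to bend each molecule into shape? Partner A needs 18.9 kcal/mol of electronic energy to distort partner A into its transition-state shape at B3LYP-D3(BJ)/def2-SVP in the gas phase. Partner B needs 13.3 kcal/mol of electronic energy to distort partner B into its transition-state shape at B3LYP-D3(BJ)/def2-SVP in the gas phase. Against that bill stands an electronic interaction energy of -20.5 kcal/mol between the two distorted partners at the transition state at B3LYP-D3(BJ)/def2-SVP in the gas phase. Where does the path end? The step closes with a reaction energy in electronic energy between the minima at the two ends of the path at ωB97M-V/def2-TZVP//B3LYP-D3(BJ)/def2-SVP in the gas phase that comes to -8.6 kcal/mol.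

That leaves the climb itself, and you get two figures for it. The calculation arrives at an 11.6 kcal/mol barrier in electronic energy above the separated molecules at B3LYP-D3(BJ)/def2-SVP in the gas phase. The second figure is a 27.2 kcal/mol barrier in electronic energy above the complex of the two partners at ωB97M-V/def2-TZVP//B3LYP-D3(BJ)/def2-SVP in the gas phase. The blind forecast of 28.0 kcal/mol for the barrier in electronic energy above the complex of the two partners at ωB97M-V/def2-TZVP//B3LYP-D3(BJ)/def2-SVP in the gas phase came out 0.8 kcal/mol too high, which counts as a hit.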